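In `C(#C[C@]1(CCOC(=N1)N)c1[c:9]c(ccc1F)N(C[CH:4]=[CH2:5])C(c1ccc(cn1)C#N)=O)C>>N1[C@@](CCOC=1N)(c1c(F)ccc2[c:9]1[C@H:4]([CH2:5])CN2C(=O)c1ccc(cn1)C#N)C#CC`, the atoms that react are C9, C4 and C5. C9 is the radical carbon of the fluorinated benzene ring. One of its two ring neighbours bears the amide nitrogen; the other bears a carbon that carries a propynyl group and belongs to a second ring containing oxygen and nitrogen. The fluorine stands on the ring carbon next to that second neighbour. C4 is the inner alkene carbon of the allyl group on the amide nitrogen, and C5 is the terminal methylene carbon of that group. The same nitrogen also carries a carbonyl group joined to a cyano-substituted pyridine ring. The drawing shows an attack of an aryl radical on an allyl group that closes a five-membered ring. Between the two drawn sides, C4-C9 forms and C5-C4 falls to a single bond. In the product the radical carbon is C5, and C4 is a stereocentre. How far apart are C9 and C4 at the saddle, and how long is C5-C4 there? The double bond provides the reference, with C5-C4 at 1.32 Å at the path's start. Against this stand C4-C9 measuring 2.25 Å in the transition state and C5-C4 measuring 1.35 Å in the transition structure. The closed structure shows C4-C9 of length 1.53 Å at the product end and C5-C4 measuring 1.49 Å at the product end of the path. How high is the barrier, and where does the step finish in energy? Here, the zero is the minimum on the reactant side, in gas-phase electronic energy. A neural network potential named OrbMol v2 gave both geometries and energies. The step has a barrier that comes to 9.2 kcal/mol. For the step as a whole, the computation shows a -24.8 kcal/mol reaction energy between the two end minima. The barrier is that of a single starting conformer. The potential mimics ωB97M-V/def2-TZVPD.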